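`c1ccc([C:5]2=[CH:4][C:8](=[O:6])[C:9](=[O:1])[N:2]2c2ccoc2)cc1`

The reactant holds a five-membered ring. N2 bears a furan ring, C5 bears a phenyl group, and C4 carries the one ring hydrogen, with a double bond between C4 and C5. C8 and C9 are adjacent carbonyl carbons, O6 on C8 and O1 on C9, and C9 is also bonded to N2. As drawn: `c1ccc([C:5]2=[CH:4][C:8](=[O:6])[C:9](=[O:1])[N:2]2c2ccoc2)cc1>>c1ccc(/[C:5]([CH:4]=[C:8]=[O:6])=[N:2]\c2ccoc2)cc1.[C-:9]#[O+:1]`. The step drawn here, read from left to right, is a loss of carbon monoxide from a pyrrole-2,3-dione to an imidoylketene. C9 leaves with O1, so N2-C9 and C9-C8 both break. N2-C5 rises to a double bond, C4-C5 drops to a single bond, and C8-C4 rises to a double bond.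

From the structures one would expect two things to pull the step forward: the very strong triple bond of carbon monoxide, and the release of a ring with two adjacent carbonyl groups. The forecaster reasoned that the cost would lie in two lost sigma bonds, one of them the amide-type bond N2-C9. It thought that turning a ketone into a ketene would cost something as well. Conjugation of the phenyl and furan rings with the new carbon-nitrogen double bond and the ketene should help the product somewhat. The forecaster concluded that the electronic energy would be uphill on balance. The forecaster pictured both bonds stretching along one concerted path, and it judged that this stretching would set the height of the barrier.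

Convention for these notes: energies are given in electronic energy at ωB97M-V/def2-TZVP//B3LYP-D3(BJ)/def2-SVP in the gas phase, unless something else is named, and a barrier is counted from the reactant at its lowest located minimum.

First, the height of the saddle point. The calculation puts the step at a barrier of 40.3 kcal/mol in electronic energy above the reactant at its lowest located minimum at ωB97M-V/def2-TZVP//B3LYP-D3(BJ)/def2-SVP in the gas phase. The blind forecast of 34.0 kcal/mol for the barrier in electronic energy above the reactant at its lowest located minimum at ωB97M-V/def2-TZVP//B3LYP-D3(BJ)/def2-SVP in the gas phase lies 6.3 kcal/mol under the calculated value.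

The other place to count from is the minimum at the reactant end of the path. From that zero the calculation reports a barrier of 40.3 kcal/mol in electronic energy above the minimum at the reactant end of the path at ωB97M-V/def2-TZVP//B3LYP-D3(BJ)/def2-SVP in the gas phase.

Next, the same geometries under other levels. The barrier in electronic energy above the reactant at its lowest located minimum in the gas phase, always with the saddle point and the minima on both sides as optimised at B3LYP-D3(BJ)/def2-SVP, comes to 41.1 kcal/mol at B3LYP-D3(BJ)/def2-SVP, 39.1 kcal/mol at B3LYP/6-31G(d), 39.0 kcal/mol at B3LYP-D3(BJ)/6-31G(d), 39.8 kcal/mol at M06-2X/def2-TZVP and 40.3 kcal/mol at ωB97M-V/def2-TZVP. Taking the shifts one at a time, in electronic energy in the gas phase, the change from B3LYP-D3(BJ)/def2-SVP to B3LYP/6-31G(d)//B3LYP-D3(BJ)/def2-SVP lowers the barrier, counted from the reactant at its lowest located minimum, by 2.0 kcal/mol. Likewise, in electronic energy in the gas phase, the change from B3LYP-D3(BJ)/def2-SVP to B3LYP-D3(BJ)/6-31G(d)//B3LYP-D3(BJ)/def2-SVP lowers the barrier, counted from the reactant at its lowest located minimum, by 2.1 kcal/mol. A third shift belongs here: in electronic energy in the gas phase, the change from B3LYP-D3(BJ)/def2-SVP to M06-2X/def2-TZVP//B3LYP-D3(BJ)/def2-SVP lowers the barrier, counted from the reactant at its lowest located minimum, by 1.3 kcal/mol.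

Continuum solvent comes last. For the first medium, going from the gas phase to a conductor-like polarizable continuum model of acetonitrile at B3LYP-D3(BJ)/def2-SVP, in electronic energy, raises the barrier, counted from the reactant at its lowest located minimum, by 4.5 kcal/mol, and going from the gas phase to the SMD (solvation model based on density) continuum model of acetonitrile at B3LYP-D3(BJ)/def2-SVP, in electronic energy, raises the barrier, counted from the reactant at its lowest located minimum, by 6.0 kcal/mol. Then the second medium: going from the gas phase to a conductor-like polarizable continuum model of toluene at B3LYP-D3(BJ)/def2-SVP, in electronic energy, raises the barrier, counted from the reactant at its lowest located minimum, by 2.4 kcal/mol, and going from the gas phase to the SMD (solvation model based on density) continuum model of toluene at B3LYP-D3(BJ)/def2-SVP, in electronic energy, raises the barrier, counted from the reactant at its lowest located minimum, by 4.0 kcal/mol.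

Now the far end of the path. The blind forecast of 4.0 kcal/mol for the reaction energy in electronic energy between the separate, relaxed molecules of the two sides at ωB97M-V/def2-TZVP//B3LYP-D3(BJ)/def2-SVP in the gas phase lies 23.8 kcal/mol under the calculated value. The step carries a 25.6 kcal/mol reaction energy in electronic energy between the minima at the two ends of the path at ωB97M-V/def2-TZVP//B3LYP-D3(BJ)/def2-SVP in the gas phase. The path also shows a 33.6 kcal/mol reaction energy in electronic energy between the minima at the two ends of the path at B3LYP-D3(BJ)/def2-SVP in the gas phase. The products come with a 27.8 kcal/mol reaction energy in electronic energy between the separate, relaxed molecules of the two sides at ωB97M-V/def2-TZVP//B3LYP-D3(BJ)/def2-SVP in the gas phase.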